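In `C=[C:1](O)[N:7](N)/[C:2](O)=[N:4]/C>>C=[C:1](O)[N:4](C)/[C:2](O)=[N:7]/N` the bond C1-N4 has to be made and the bond N7-C1 has to be broken. What changes in this step is this: a carbon-nitrogen bond forms, a carbon-nitrogen bond breaks, a carbon-nitrogen single bond becomes a double bond and a carbon-nitrogen double bond becomes a single bond; the class of this step holds steps that start from one molecule, taken from two public data sets and computed anew, that share one pattern of such changes with it. For the class it counts which bonds change and which of them share an atom, nothing else in the molecule; no member has more than 9 non-hydrogen atoms.

What does the reactant carry at the reacting atoms? It has no ring as drawn. C1 bears a hydroxyl group, a double bond to a methylene end, and N7. N7 has three neighbours: C1, C2 and an amino group. C2 bears a second hydroxyl group and a double bond to N4, and N4 carries a methyl group.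

How are the two bonds to be made and broken related? They share C1. The two nitrogen atoms that exchange this carbon, N7 and N4, are both bonded to C2 in the reactant, and C2 is the atom between them.

What is new in the product? C2-N4 drops to a single bond and N7-C2 rises to a double bond. N4 now bears C1, C2 and the methyl group, and N7 bears C2 and the amino group alone.

Which ring belongs to the saddle point? There the reacting atoms C1, N7, C2 and N4 form a ring of four atoms.

Gas phase, electronic energies, barriers from the minimum at the reactant end of the path; the geometries come from B3LYP-D3(BJ)/def2-SVP. At M06-2X/def2-TZVP this step's barrier is 65.8 kcal/mol, at ωB97M-V/def2-TZVP 63.6 kcal/mol: a move by -2.2 kcal/mol. For that change the class's median is -1.7 kcal/mol over 83 steps computed alike; eight of ten lie between -2.7 kcal/mol and -1.2 kcal/mol; this step lies inside that span. For a next step computed alike expect the barrier at ωB97M-V/def2-TZVP within 1.0 kcal/mol of its barrier at M06-2X/def2-TZVP plus the class's median: of the steps counted, eight of ten or more bear that out. Two distances for this step: 2.2 kcal/mol between its barriers at M06-2X/def2-TZVP and at ωB97M-V/def2-TZVP as they stand, 0.5 kcal/mol once the median is added (64.1 kcal/mol): the latter is within the allowance. The 83 steps counted include this step.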